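`[cH:4]1[cH:6][n:1][n:7][cH:3][n:11]1.CC(=O)[C:5](C)=[CH2:2]>>CC(=O)[C@:5]1(C)[C@@H:3]2[N:7]=[N:1][C@@H:6]([CH:4]=[N:11]2)[CH2:2]1`

`[cH:4]1[cH:6][n:1][n:7][cH:3][n:11]1.CC(=O)N(C)[C:5](C)=[CH2:2]>>CC(=O)N(C)[C@@:5]1(C)[C@H:3]2[N:7]=[N:1][C@H:6]([CH:4]=[N:11]2)[CH2:2]1`

The pair shown is made of two reactions of a single class: each time, from left to right as drawn, a Diels-Alder reaction of an azine with an alkene or allene.

The two members differ in one group, the one on C5: an acetyl group, bound through its carbonyl carbon, in the acetyl member, and an acetyl(methyl)amino group, bound through its nitrogen, in the acetyl(methyl)amino member. The left-hand side of each reaction holds two molecules: the same six-membered ring with three nitrogen atoms, and an alkene. Around the ring, the atoms run C4, C6, N1, N7, C3, N11. In the alkene, C2 is a methylene end, double-bonded to C5, and C5 also bears a methyl group. The right-hand side of each reaction is one bicyclic molecule. It has two bonds that the left-hand side has not: C6-C2 and C3-C5. No bond breaks. C2-C5 drops to a single bond. Of the ring bonds, N1-N7 and C4-N11 are double bonds on the right-hand side, and C6-N1, N7-C3, C4-C6 and C3-N11 are single bonds. C3 and C6 are linked through N7 and N1, through N11 and C4, and through C5 and C2. The changed group stands on C5 on both sides: an atom of the double bond on the left, and on the right a ring carbon that holds the new bond C3-C5.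

Neither the kind of energy nor the medium changes: each number is an electronic reaction energy in the gas phase; a reaction energy is, for both members, the difference between the separate, relaxed molecules of the two sides, left-hand side subtracted from right-hand side; structures are not part of the comparison: reactants and products are those optimised at B3LYP-D3(BJ)/def2-SVP for both levels; lower means further towards the negative; at 1.0 kcal/mol or less apart, two reaction energies are too close to call.

At B3LYP-D3(BJ)/def2-SVP the acetyl member shows a reaction energy of -12.2 kcal/mol, the acetyl(methyl)amino member one of -11.2 kcal/mol: a difference of 1.0 kcal/mol, too close to call.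

At B3LYP-D3(BJ)/def2-TZVP, -6.2 kcal/mol is computed as the reaction energy of the acetyl member, -5.0 kcal/mol as that of the acetyl(methyl)amino member, so that the acetyl member lies 1.2 kcal/mol lower.

The acetyl(methyl)amino member's reaction energy less the acetyl member's equals the energy of an exchange on paper, in which the acetyl(methyl)amino member's reaction runs forwards and the acetyl member's backwards.

The step from B3LYP-D3(BJ)/def2-SVP to B3LYP-D3(BJ)/def2-TZVP changes the reaction energy of the acetyl member by +6.0 kcal/mol and that of the acetyl(methyl)amino member by +6.2 kcal/mol; the difference between the two changes by 0.2 kcal/mol, from +1.0 kcal/mol to +1.2 kcal/mol.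

Within the class (319 counted pairs from 277 reactions), 0.6 kcal/mol is the median size of a difference's change, 5.9 kcal/mol that of a reaction energy's shift; in eight pairs out of ten the change is 1.2 kcal/mol or less; a lower member can be named at B3LYP-D3(BJ)/def2-SVP in 233 pairs: at B3LYP-D3(BJ)/def2-TZVP the same member is lower in 206, the other in none, and the call is too close in 27; the pairs counted for the class include this pair.

Given a further pair from this class, take the difference at B3LYP-D3(BJ)/def2-TZVP to be its value at B3LYP-D3(BJ)/def2-SVP: within 1.2 kcal/mol of that value eight times out of ten; the lower member stays the lower in 206 of 233 pairs that can be ranked; a difference changes by 0.6 kcal/mol in the median, a reaction energy on its own shifts by 5.9 kcal/mol: at least twice as much; the 1.2 kcal/mol reflects how the differences scatter, not how accurate either level is.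

Held against that rule, this pair's difference changes by 0.2 kcal/mol, within the rule's 1.2 kcal/mol; the call is too close at B3LYP-D3(BJ)/def2-SVP; at B3LYP-D3(BJ)/def2-TZVP the lower reaction energy belongs to the acetyl member.

How often such an estimate holds was counted on some computed cases of the class; for further cases it may hold less often.

With the geometries unchanged, a better level, ωB97M-V/def2-TZVP, gives reaction energies of -16.3 kcal/mol for the acetyl member and -15.6 kcal/mol for the acetyl(methyl)amino member.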